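`[CH3:1][OH:5].Cc1ccc(/[CH:3]=[N:9]/C)cc1>>[CH2:1]=[O:5].Cc1ccc([CH2:3][NH:9]C)cc1`

`[CH3:1][OH:5].COC(=O)c1ccc(/[CH:3]=[N:9]/C)cc1>>[CH2:1]=[O:5].COC(=O)c1ccc([CH2:3][NH:9]C)cc1`

The pair shown is made of two reactions of a single class: each time, from left to right as drawn, an uncatalysed transfer of two hydrogens from an alcohol to an imine.

One group separates the two reactions: the 4-methylphenyl member has a methyl group on the benzene ring of the imine, and the 4-(methoxycarbonyl)phenyl member has a methoxycarbonyl group, an ester, at that same ring position. On the left-hand side of each reaction stand methanol, with carbon C1 and oxygen O5, and an imine, whose carbon C3 is double-bonded to N9. C3 also bears the substituted benzene ring, and N9 bears a methyl group. On the right-hand side stand formaldehyde and a secondary amine.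

The bond changes are the same in both members. The right-hand side has two bonds that the left-hand side has not, H1-C3 and H5-N9. Two bonds are gone, H1-C1 and O5-H5. C1-O5 is single on the left and double on the right, and C3-N9 is double on the left and single on the right.

The changed group stands on none of these atoms and on no neighbour of them. On the left-hand side it sits in the imine, on the ring carbon opposite the one bonded to C3. On the right-hand side it sits in the amine, again on the ring carbon opposite the one bonded to C3.

The structures of reactants and products were optimised once, in the gas phase, and both media use them; the four reaction energies are electronic energies, computed at B3LYP-D3(BJ)/def2-SVP; either member's reaction energy is a difference between the separate, relaxed molecules of the two sides: right-hand side less left-hand side; a difference of 1.0 kcal/mol or less is too close to call; above that, the lower reaction energy is the more negative or less positive one.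

For the reaction energy in the gas phase the calculation returns 3.5 kcal/mol for the 4-methylphenyl member and 2.6 kcal/mol for the 4-(methoxycarbonyl)phenyl member, 0.9 kcal/mol from each other: no lower member is named.

In a conductor-like polarizable continuum model of acetonitrile, 4.5 kcal/mol is computed as the reaction energy of the 4-methylphenyl member, 3.1 kcal/mol as that of the 4-(methoxycarbonyl)phenyl member, so that the 4-(methoxycarbonyl)phenyl member lies 1.4 kcal/mol lower.

The difference, the 4-(methoxycarbonyl)phenyl member's reaction energy less the 4-methylphenyl member's, is what a formal exchange would cost or give: the 4-(methoxycarbonyl)phenyl member's reaction forwards together with the 4-methylphenyl member's backwards.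

On going from the gas phase to the conductor-like model of acetonitrile the reaction energy of the 4-methylphenyl member shifts by +1.0 kcal/mol, the one of the 4-(methoxycarbonyl)phenyl member by +0.5 kcal/mol; with its sign, the difference is -0.9 kcal/mol before and -1.4 kcal/mol after the change, 0.5 kcal/mol apart.

For 133 counted pairs from 123 reactions of the class, one reaction energy shifts by 0.6 kcal/mol and a pair's difference by 0.5 kcal/mol (median sizes); in eight pairs out of ten the difference changes by 1.0 kcal/mol at most; of 91 pairs with a lower member in the gas phase, that member is still the lower in the conductor-like model of acetonitrile in 89, the other one in none, and the call is too close in 2; the pairs counted for the class include this pair.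

Given a further pair from this class, the difference in the conductor-like model of acetonitrile can be put equal to the one in the gas phase, a rule that is off by 1.0 kcal/mol or less eight times out of ten; the ranking is kept in 89 of 91 ranked pairs; a difference changes by 0.5 kcal/mol in the median, a reaction energy on its own shifts by 0.6 kcal/mol: more, though not twice as much; the counts compare one setting with the other and give no verdict on the continuum model.

This pair's own difference changes by 0.5 kcal/mol between the two settings, within the rule's 1.0 kcal/mol; in the gas phase no lower member can be named, while in the conductor-like model of acetonitrile the 4-(methoxycarbonyl)phenyl member lies lower.

How often such an estimate holds was counted on some computed cases of the class; for further cases it may hold less often.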